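Notes to self, structures first: `C[C:3]([O:7][C@@H:4](c1ccc(Br)cc1)[CH:6]=[CH2:8])=[CH2:9]>>C[C:3](=[O:7])[CH2:9][CH2:8]/[CH:6]=[CH:4]/c1ccc(Br)cc1`.

On the left, C4 is a stereocentre carrying a para-bromophenyl group, the ether oxygen O7 and the vinyl carbon C6, whose methylene end is C8. O7 links C4 to C3, and C3 carries a methyl group and a double bond to its own methylene end, C9. So the atoms C9, C3, O7, C4, C6 and C8 make a chain of six, with an alkene at each end and the oxygen in the middle part. The two terminal carbons of that chain, C9 and C8, are the atoms that must bond. On the right, the methyl group still sits on C3, now a ketone carbon, and the aryl ring still sits on C4, now in an alkene drawn trans. The stereocentre at C4 is gone.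

As drawn, from left to right, this step is a Claisen-type [3,3]-sigmatropic rearrangement of an allyl vinyl or allyl aryl ether, sulfide or amine.

Reading the two sides against each other: C9-C8 forms and O7-C4 breaks. C3-O7 rises to a double bond, C4-C6 rises to a double bond, C9-C3 drops to a single bond and C6-C8 drops to a single bond. In the calculation, the reacting atoms form a ring of six atoms at the transition state, with a boat shape.

Now the path, with the conventions noted once: energies are given in electronic energy at B3LYP-D3(BJ)/def2-SVP in the gas phase, unless something else is named, and a barrier is counted from the minimum at the reactant end of the path. Also, the charges are IAO charges and the bond orders are of Wiberg's kind, in the IAO basis.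

Take C9 and C8, then O7 and C4: 2% into the stretch of the path in which the bonds change, the electronic energy at B3LYP-D3(BJ)/def2-SVP in the gas phase stands at 14.2 kcal/mol above the minimum at the reactant end of the path; C9-C8 is 2.96 Å long (bond order 0.02), O7-C4 is 1.49 Å long (0.85).

Where does the transition state lie? The transition state comes at 40% of the stretch of the path in which the bonds change. How high does it stand? The calculation finds a barrier in electronic energy above the minimum at the reactant end of the path at B3LYP-D3(BJ)/def2-SVP in the gas phase that comes to 25.0 kcal/mol. Beside it stands a barrier in electronic energy above the minimum at the reactant end of the path at ωB97M-V/def2-TZVP//B3LYP-D3(BJ)/def2-SVP in the gas phase that comes to 32.5 kcal/mol.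

And what do C9-C8 and O7-C4 look like at the saddle point? 40% into the stretch of the path in which the bonds change, the electronic energy at B3LYP-D3(BJ)/def2-SVP in the gas phase stands at 25.0 kcal/mol above the minimum at the reactant end of the path; C9-C8 is 2.61 Å long (bond order 0.21), O7-C4 is 1.99 Å long (0.38).

How far have the two bonds come there, counted by bond order? The two forming and breaking bonds have made 40% of their change in bond order at the transition state, on average: by that measure (under 40% early, over 60% late) it is central; where it lies on the way, in per cent of the stretch, is another measure. Which of the two has come further at that point? At the transition state, O7-C4 is further along than C9-C8.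

Do the bonds change together or one after the other? Along the path O7-C4 changes before C9-C8. Where along the stretch does each one reach the midpoint of its change? O7-C4 is half changed at 33% of the stretch of the path in which the bonds change, and C9-C8 is half changed at 63% of that stretch.

The path has a single stage.

Then C9-C8 and O7-C4 once more: 96% into the stretch of the path in which the bonds change, the electronic energy at B3LYP-D3(BJ)/def2-SVP in the gas phase stands at 4.5 kcal/mol below the minimum at the reactant end of the path; C9-C8 is 1.72 Å long (bond order 0.89), O7-C4 is 2.45 Å long (0.03).

The point at 96% of that stretch is not the path's end: its energy stands 19.9 kcal/mol above the minimum at the product end of the path. The step as a whole comes with a reaction energy of -24.4 kcal/mol in electronic energy between the minima at the two ends of the path at B3LYP-D3(BJ)/def2-SVP in the gas phase.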